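How high is the barrier in this step? I have a nickel alkyl in front of me, and I turn to the drawing. `[Ni:5]([Br:1])(<-[P:3](c1ccccc1)(c1ccccc1)c1ccccc1)[CH2:4][CH2:6]c1ccc(s1)C1=CC=C([C@H](c2ccccc2)C1)C=O>>[NiH:5]<-1(<-[P:3](c2ccccc2)(c2ccccc2)c2ccccc2)(<-[CH2:4]=[CH:6]1c1sc(cc1)C1C[C@H](C(C=O)=CC=1)c1ccccc1)[Br:1]`. What happens here is the loss of a beta hydrogen from a nickel alkyl to the metal. I start at the metal and go round it atom by atom. In the starting complex Ni5 carries triphenylphosphine and bromide. The phosphorus P3 holds three phenyl rings, and the bromine Br1 holds nothing else. Ni5 also holds C4, a methylene carbon, and C4 is bonded to C6. C6 holds H6 and a thiophene ring. That ring carries a carbocycle with a phenyl group and an aldehyde group on it, and the carbon with the phenyl group is a stereocentre. The neural network potential OrbMol v2 produced both geometries and energies. Which atoms take part? As the drawing has it, Ni5-H6 forms, and C6-H6 breaks; C6 joins Ni5 as part of the bound alkene. Now I turn to what the drawing leaves open. What holds H6 at the start? Though it is not drawn, at the start H6 and C6 are already held by Ni5, an agostic contact. What lies opposite what on the metal? On Ni5, C4 lies opposite P3 at the start and the former H6 opposite Br1 at the end, and no rearranged form was calculated. Which spin state do I take? The complex was taken as a singlet throughout. I walk through the geometry now, beginning around H6. At the outset C6-H6 is 1.21 Å. The angle C6-H6-Ni5 is 94° at the outset. At the outset Ni5-C6 comes to 2.10 Å. Then I follow the contact between the metal and the hydrogen through all three points. At the top Ni5-H6 reads 1.43 Å; it is 1.63 Å at the outset and 1.44 Å at the finish. The saddle-point length of C6-H6 is left out, as the method fixes it less well. The carbon chain comes next. C4-C6 is 1.48 Å at the outset, 1.40 Å at the top and 1.36 Å at the finish. Ni5-C4 is 1.88 Å at the outset and 2.00 Å at the top. The phosphine and the bromide remain. Ni5-P3 runs from 2.27 Å at the outset to 2.18 Å at the top and to 2.13 Å at the finish. At the outset Ni5-Br1 is 2.29 Å, at the top 2.34 Å, at the finish 2.36 Å. Now I want the energies. OrbMol v2 approximates ωB97M-V/def2-TZVPD, and a small network trained at this level on similar steps corrected its electronic energies. I come back to my opening question. Gas-phase electronic energy is meant, measured from the first minimum. The step costs a climb of 3.6 kcal/mol to the saddle point. The barrier belongs to one initial conformer. The second minimum sits 2.5 kcal/mol above the first. What of the reverse barrier? One barrier of the step, forward or back, is near the method's error. The electronic energies hold no zero-point energy, and a hydrogen moves in this step. The reverse barrier stays below one kcal/mol once zero-point energy is added.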